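`C[S@:5](=[O:9])[CH2:1][CH2:3]C1CC1`

A methyl group, an oxygen and a two-carbon chain sit on the sulfur S5, and a cyclopropyl ring sits on the second carbon of that chain: `C[S@:5](=[O:9])[CH2:1][CH2:3]C1CC1>>C[S:5][OH:9].C1CC1[CH:3]=[CH2:1]`. The step drawn here, read from left to right, is a sulfoxide syn elimination.

What is the reactant, group by group? The reactant `C[S@:5](=[O:9])[CH2:1][CH2:3]C1CC1` is a sulfoxide. S5 bears the methyl group, a double bond to O9, and C1. These are three different groups, and the sulfur is drawn with a defined configuration. C1 is a methylene carbon between S5 and C3. C3 is a second methylene carbon: it bears C1, the cyclopropyl ring and two hydrogens, one of them named H3.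

Where does the ring stand in all this? The cyclopropyl group is a three-membered ring of carbon atoms. It is attached to C3 by a single bond, its atoms carry no labels, and none of its bonds stands among those that change.

How are the atoms at the two ends connected? Along the drawn bonds, O9 is joined to S5, S5 to C1, C1 to C3 and C3 to H3. O9 and H3 are the two ends of that line of atoms.

Which bonds change? Two bonds break: C1-S5 and H3-C3. One bond forms: H3-O9, between those two ends. C3-C1, a single bond in the reactant, rises to a double bond, and S5-O9 drops from a double bond to a single bond. All five changes belong to the same step as drawn.

What comes out? One molecule gives two. The product `C[S:5][OH:9]` is new in its oxygen-hydrogen bond: O9 now bears the former H3 and S5, and S5 bears the methyl group and O9. The product `C1CC1[CH:3]=[CH2:1]` is new in its carbon-carbon double bond: C3 bears the cyclopropyl ring and one hydrogen, and C1 is a terminal methylene carbon with two hydrogens.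

In this class one molecule passes through the saddle point; level, geometries and harmonic frequencies: B3LYP-D3(BJ)/def2-SVP, gas phase; both barriers count from the reactant at its lowest located minimum. Added here is the change in zero-point energy, the energy that a molecule's vibrations keep even at absolute zero. A correction of -3.9 kcal/mol leads from 24.8 kcal/mol in electronic energy to 20.9 kcal/mol with zero-point energy. 66 reactions counted for the class: a median correction of -4.0 kcal/mol, four in five between -4.3 kcal/mol and -3.6 kcal/mol. Taking 4.0 kcal/mol off the electronic barrier of each of these reactions gave the one with zero-point energy to within 0.4 kcal/mol in at least four cases in five: the margin to keep. Here: 24.8 kcal/mol less 4.0 kcal/mol leaves 20.8 kcal/mol, against 20.9 kcal/mol computed: 0.1 kcal/mol apart, inside the margin. B3LYP-D3(BJ)/def2-SVP puts this step's electronic barrier too low: on the same geometries ωB97M-V/def2-TZVP gives 37.9 kcal/mol.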